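The question is which bonds change in the step `C[O:2][C:1](=[O:4])[C:9](N)=[CH2:7]>>C[O:2][CH2:7][C:9](N)=[C:1]=[O:4]`, and what barrier the calculation gives for it.

As drawn, the methoxy group and the doubly bonded O4 sit on the carbonyl carbon C1, and the neighbouring carbon C9 bears an amino group and the methylene end C7. The class of this step gathers steps that start from one molecule, drawn from two public data sets and recomputed alike, in each of which, as here, a carbon-oxygen bond forms, a carbon-oxygen bond breaks, a carbon-carbon single bond becomes a double bond and a carbon-carbon double bond becomes a single bond. Of a structure only the changing bonds, and which of them have an atom in common, decide on membership; 10 non-hydrogen atoms is the largest member's size.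

The reactant `[CH2:7]=[C:9](N)[C:1](=[O:4])[O:2]C` is a methyl ester of acrylic acid with its amino group on the alpha carbon and a carbon-carbon double bond between C9 and C7. The oxygen of the methoxy group is O2, and this atom changes partner: O2-C1 breaks and C7-O2 forms, in the same step. C7-C9 drops to a single bond. C9-C1 rises to a double bond. At the saddle point C7, O2, C1 and C9 form a ring of four atoms, and O4 lies outside it. The product `C[O:2][CH2:7][C:9](N)=[C:1]=[O:4]` is a ketene: the new carbon-oxygen bond makes C7 a methylene carbon carrying the methoxy group, and C1 now bears two double bonds, one to C9 and one to O4.

Both barriers are electronic energies in the gas phase, counted from the minimum at the reactant end of the path, on geometries from B3LYP-D3(BJ)/def2-SVP. This step's barrier reads 75.8 kcal/mol at B3LYP/def2-SVP and 75.6 kcal/mol at B3LYP-D3(BJ)/def2-SVP, a move by -0.2 kcal/mol. In its class, 302 steps computed alike, the same change comes to -0.4 kcal/mol in the median and to between -1.1 kcal/mol and +0.2 kcal/mol in eight of ten: this step lies inside that span. A small median move, -0.4 kcal/mol: the allowance is what to mind; for a next step of this class computed alike, add the class's median to its barrier at B3LYP/def2-SVP and allow 0.7 kcal/mol either way for the barrier at B3LYP-D3(BJ)/def2-SVP: eight of ten or more of the counted steps lay inside. Taken as it is, this step's barrier at B3LYP/def2-SVP misses the one at B3LYP-D3(BJ)/def2-SVP by 0.2 kcal/mol; with the median added it reads 75.4 kcal/mol and misses by 0.2 kcal/mol: within the allowance. The 302 steps counted include this step.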